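Notes to self, straight off the drawing: `C/[N:6]=[C:4](\C)[CH-:7][N+:2]#[C:3]c1ccc(Br)cc1>>C[n:6]1[c:4](C)[cH:7][n:2][c:3]1-c1ccc(Br)cc1`. On the left, N6 carries a methyl group and is double-bonded to C4. C4 carries a second methyl group and is also bonded to C7. C7 has one hydrogen and the formal negative charge. N2 has the formal positive charge and is bonded to C7 and C3. C3 carries a bromophenyl group, with the bromine para to the point of attachment. As drawn, from left to right, this step is a ring closure of a C-imidoyl nitrile ylide to an imidazole.

The reactant is one open molecule, and the two formal charges cancel, so it is neutral overall. The stretch N6, C4, C7, N2, C3 is an unbranched chain of five atoms, with N6 and C3 at its two ends. As drawn, C4-N6 is a double bond, C7-C4 a single bond and C3-N2 a triple bond. Nothing leaves and nothing joins: the reactant and the product have the same atoms, and the hydrogen on C7 stays there, so this is a change of bonds within one molecule.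

One sigma bond forms, C3-N6, joining the two ends of the chain. No bond is marked as broken outright; the other three change order in the same step. C7-C4 rises to a double bond. C4-N6 drops to a single bond. C3-N2 goes from triple to double, taking the product with localised bonds.

What is new in the product is the five-membered ring of N6, C4, C7, N2 and C3, and both formal charges are gone. N6 now bears its methyl group, C4 and C3. C4 now bears its methyl group, N6 and C7. C3 now bears N2, N6 and the bromophenyl group.

Both barriers count from the reactant at its lowest located minimum, at B3LYP-D3(BJ)/def2-SVP, with geometries and harmonic frequencies of that level, as an ideal gas at 298.15 K and 1 atm; in this class one molecule passes through the saddle point. From electronic to Gibbs free energy a barrier adds three changes: zero-point energy, thermal enthalpy, and entropy times minus the temperature. In electronic energy 1.3 kcal/mol, in free energy 1.6 kcal/mol: this reaction's correction comes to +0.3 kcal/mol. One molecule keeps its translation and nearly all its rotation: the entropy term alone comes to +1.0 kcal/mol. 43 reactions counted for the class: a median correction of +0.7 kcal/mol, four in five between +0.2 kcal/mol and +1.1 kcal/mol; here it lies inside that range. Among these reactions a correction of +0.7 kcal/mol brought the electronic barrier to the one in free energy, within a margin of 0.5 kcal/mol, in at least four cases in five. For this reaction the sum is 2.0 kcal/mol, the computed barrier 1.6 kcal/mol: a gap of 0.4 kcal/mol, inside the margin.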